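I begin with what the forecaster had in front of it. It could see the structures, the bonds that change, the level and the medium. It could see no number of the calculation. I look at the same drawing: `c12ccccc1n(c(C[N:6]1C[C@@H]([C@@H]([C@H]1CO)O)O)n2)C.C([CH2:4][Cl:7])(=O)NC>>CNC(=O)[CH2:4][N@@+:6]1(Cc2nc3ccccc3n2C)C[C@H](O)[C@H](O)[C@H]1CO.[Cl-:7]`. In kind, the step is a halide displacement at carbon by a tertiary amine. I call the amine partner the substrate and the chlorine partner the chloroacetamide. Two changes can be read off the drawing. N6-C4 forms. C4-Cl7 breaks. The product carries a positive charge on N6, and chloride stands alone as an anion.

Now I retell the reasoning. The forecaster pictured N6 attacking C4 from the back. The forecaster reasoned that neutral partners would have to separate charge at the saddle point. It argued that the amide carbonyl next to C4 would make C4 a good electrophile. It expected the amide hydrogen and the ring hydroxyl groups to steady the departing chloride. It judged that the groups around N6 would cost some energy and would prevent a very short approach. It assumed that part of the steadying would be present in the reactants too. The forecaster concluded that the barrier would reflect a balance of these pulls. It expected C4-Cl7 to be stretched because chloride would carry much of the negative charge. It expected the forming N6-C4 to be somewhat long because of the groups around N6.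

Now I turn to the calculation. Behind the energies and geometries stands OrbMol v2 (a neural network potential). For the energies, the measure is gas-phase free energy (298 K, 1 atm, Grimme's treatment of low modes), from the two partners' complex, unless noted.

How high is the climb? The computation finds a barrier of 30.5 kcal/mol. The blind guess of 23.0 kcal/mol for the barrier turned out 7.5 kcal/mol too low. The path was traced from a single initial conformer.

I move on to the saddle point itself. Bond orders (Wiberg) and charges stem from GFN2-xTB. And the charges? The substrate has given up charge at the transition state, and the chloroacetamide has taken up charge at the saddle point. Around the central carbon I find an angle N6-C4-Cl7 of 168° at the transition state.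

I take the chlorine side next. The computed structures have C4-Cl7 of length 1.79 Å at the reactant end. Against that stands a C4-Cl7 bond order of 0.50 at the transition state, with C4-Cl7 measuring 2.31 Å at the saddle. The forecast of 2.38 Å for C4-Cl7 was 0.07 Å too long.

That leaves the nitrogen side. The optimised product has N6-C4 at 1.51 Å at the product end. Opposite it I set an N6-C4 bond order of 0.35 in the transition state, with N6-C4 of length 2.04 Å in the transition state. The forecast of 2.03 Å for N6-C4 was 0.01 Å too short. The potential was trained to match ωB97M-V in def2-TZVPD.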